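`[H]/[N:6]=[CH:4]/OC.O[CH2:3][CH2:8][OH:7]`

I trace the ring of atoms in which the bonds change: C4, N6, H7, O7, C8, C3, and back to C4. At the saddle point the reacting atoms form a ring of six atoms. Good. Now I fix who brings what.

The imidate `[H]/[N:6]=[CH:4]/OC` brings C4 and N6, joined by a double bond as drawn. The diol `O[CH2:3][CH2:8][OH:7]` brings the other four: C3, C8, O7 and H7, a chain from carbon to the hydroxyl hydrogen.

I go round the ring bond by bond. C3-C4 forms. H7-N6 forms. C3-C8 breaks. O7-H7 breaks. That makes two bonds formed and two broken. Then the bonds that stay. C8-O7 rises to a double bond. C4-N6 drops to a single bond. I check the products against that. C8 and O7 leave as `[CH2:8]=[O:7]`. C3 keeps its own hydroxyl group and now hangs on C4, N6 carries the former H7, and I get `COC(N)CO`. The bookkeeping closes.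

Now the energies. How high is this saddle point above the two separate molecules? And how does the answer depend on the level named beside it? I need a convention before any number: what follows is electronic energy at B3LYP-D3(BJ)/def2-SVP in the gas phase wherever nothing else is named, with each barrier counted from the separated molecules.

The saddle point and the minima on both sides were optimised at this level; the other levels are single points on those structures. For the geometry's own level I write down a barrier of 55.1 kcal/mol in electronic energy above the separated molecules at B3LYP-D3(BJ)/def2-SVP in the gas phase. Across the step, the same level gives a reaction energy in electronic energy between the separate, relaxed molecules of the two sides at B3LYP-D3(BJ)/def2-SVP in the gas phase that comes to 5.6 kcal/mol.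

Next I take away the dispersion term and keep the rest of the name. That leaves a barrier of 62.9 kcal/mol in electronic energy above the separated molecules at B3LYP/def2-SVP//B3LYP-D3(BJ)/def2-SVP in the gas phase. As for the term itself, at B3LYP-D3(BJ)/def2-SVP, in electronic energy, the D3(BJ) dispersion term lowers the barrier, counted from the separated molecules, by 7.7 kcal/mol. The two sides of the step are then separated by a reaction energy in electronic energy between the separate, relaxed molecules of the two sides at B3LYP/def2-SVP//B3LYP-D3(BJ)/def2-SVP in the gas phase that comes to 6.8 kcal/mol.

Then the third name, which changes both parts. Here the calculation finds a barrier of 68.2 kcal/mol in electronic energy above the separated molecules at ωB97M-V/def2-TZVP//B3LYP-D3(BJ)/def2-SVP in the gas phase. For the step as a whole it has a reaction energy in electronic energy between the separate, relaxed molecules of the two sides at ωB97M-V/def2-TZVP//B3LYP-D3(BJ)/def2-SVP in the gas phase that comes to 7.1 kcal/mol. What is the shift for the barrier? I note it plainly: set against B3LYP-D3(BJ)/def2-SVP, ωB97M-V/def2-TZVP//B3LYP-D3(BJ)/def2-SVP raises the barrier, counted from the separated molecules, by 13.0 kcal/mol, both in electronic energy in the gas phase.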